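In `c1coc([C:11](=[CH2:1])/[CH:7]=[CH:8]\[CH:6]=[CH:10]/[CH3:3])c1>>c1coc(/[C:11]([CH3:1])=[CH:7]/[CH:8]=[CH:6]\[CH:10]=[CH2:3])c1` one bond forms, H3-C1, and one breaks, H3-C3. H3 begins on C3, the methyl carbon at one end of the chain, and ends on C1, the methylene end at the other. C1 is bonded to C11, which carries the furan ring, and that ring stands unchanged on both sides. Along the chain the drawn double bonds move as well: C3-C10 rises to a double bond, as do C6-C8 and C7-C11, while C10-C6 drops to a single bond, as do C8-C7 and C11-C1.

As drawn, from left to right, this step is a [1,7]-sigmatropic hydrogen shift.

What is open is a matter of numbers. How high is the saddle point between these two structures? From which minimum is that height counted, and does a second starting point give a second number? How far does the number move when the energy is evaluated at other levels on the same geometries, and when a continuum medium is added? Where does the step end, relative to where it began?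

Throughout, barriers are counted from the reactant at its lowest located minimum; unless something else is named they are given in electronic energy, in the gas phase, at ωB97M-V/def2-TZVP//B3LYP-D3(BJ)/def2-SVP. The calculation gives the step a 25.6 kcal/mol barrier in electronic energy above the reactant at its lowest located minimum at ωB97M-V/def2-TZVP//B3LYP-D3(BJ)/def2-SVP in the gas phase. The minimum at the reactant end of the path is a starting point of its own. The same saddle point carries a 23.7 kcal/mol barrier in electronic energy above the minimum at the reactant end of the path at ωB97M-V/def2-TZVP//B3LYP-D3(BJ)/def2-SVP in the gas phase.

Now the level of theory. Side by side, the barrier in electronic energy above the reactant at its lowest located minimum in the gas phase, always with the saddle point and the minima on both sides as optimised at B3LYP-D3(BJ)/def2-SVP, comes to 18.0 kcal/mol at B3LYP-D3(BJ)/def2-SVP, 18.2 kcal/mol at PBE0-D3(BJ)/def2-TZVP, 21.1 kcal/mol at ωB97X-D/def2-SVP and 25.6 kcal/mol at ωB97M-V/def2-TZVP. Set against the level of the geometries, going from B3LYP-D3(BJ)/def2-SVP to PBE0-D3(BJ)/def2-TZVP//B3LYP-D3(BJ)/def2-SVP, in electronic energy in the gas phase, moves the barrier, counted from the reactant at its lowest located minimum, by 0.2 kcal/mol, which counts as about the same. Next in the series, going from B3LYP-D3(BJ)/def2-SVP to ωB97X-D/def2-SVP//B3LYP-D3(BJ)/def2-SVP, in electronic energy in the gas phase, raises the barrier, counted from the reactant at its lowest located minimum, by 3.1 kcal/mol.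

The medium comes last. For acetonitrile, going from the gas phase to a conductor-like polarizable continuum model of acetonitrile at B3LYP-D3(BJ)/def2-SVP, in electronic energy, moves the barrier, counted from the reactant at its lowest located minimum, by 0.3 kcal/mol, which counts as about the same, and going from the gas phase to the SMD (solvation model based on density) continuum model of acetonitrile at B3LYP-D3(BJ)/def2-SVP, in electronic energy, moves the barrier, counted from the reactant at its lowest located minimum, by 0.2 kcal/mol, which counts as about the same. For toluene, going from the gas phase to a conductor-like polarizable continuum model of toluene at B3LYP-D3(BJ)/def2-SVP, in electronic energy, moves the barrier, counted from the reactant at its lowest located minimum, by 0.2 kcal/mol, which counts as about the same, and going from the gas phase to the SMD (solvation model based on density) continuum model of toluene at B3LYP-D3(BJ)/def2-SVP, in electronic energy, moves the barrier, counted from the reactant at its lowest located minimum, by 0.1 kcal/mol, which counts as about the same.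

That leaves the end of the step, the product `C=C/C=C\C=C(/C)c1ccco1`. The step shows a reaction energy of -0.1 kcal/mol in electronic energy between the minima at the two ends of the path at B3LYP-D3(BJ)/def2-SVP in the gas phase. The same step has a reaction energy of 1.8 kcal/mol in electronic energy between the minima at the two ends of the path at ωB97M-V/def2-TZVP//B3LYP-D3(BJ)/def2-SVP in the gas phase. A path's ends need not be the lowest conformers: between the lowest located minima of the two sides, ωB97M-V/def2-TZVP gives an electronic reaction energy of -3.8 kcal/mol, so the reaction as a whole is downhill.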